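`Fc1ccc(N[C:6](=[O:7])[N:8]2[CH2:1][CH2:5][O:9][C@H:4]([CH2:2]2)[CH2:3]Cc2ccccc2)cc1`

On the ring nitrogen N8 sits a urea: the carbon C6 carries the oxygen O7 and, beyond it, another nitrogen bearing a fluorophenyl ring with the fluorine opposite that nitrogen. On C4, beside the ring oxygen O9, sits a chain that starts at C3 and runs through a further methylene to a phenyl ring. The molecule is `Fc1ccc(N[C:6](=[O:7])[N:8]2[CH2:1][CH2:5][O:9][C@H:4]([CH2:2]2)[CH2:3]Cc2ccccc2)cc1`. The step is a morpholine ring leaving its chair. The atoms that move are the ring members C1-C5-O9-C4-C2-N8, with C2 lying between N8 and C4 and the pair C1-C5 bridging N8 to O9. C4 is the stereocentre, and it carries the chain along as the ring folds. The origin of the energies and structures is OrbMol v2, which is a neural network potential. The drawing leaves several questions open. Which forms does the ring take at the start and at the end? Which way does the chain on C4 point in the chair? Does N8 stay pyramidal or turn planar along the path? How deep is the ring pucker at each point? Does the urea stay in plane with the ring nitrogen at the top, or turn about C6-N8? What does the step cost, going out and coming back, and where does it end relative to its start?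

From the chair the ring passes to a boat-like form. The chair is the one in which C3 on C4 is equatorial. The potential imitates ωB97M-V/def2-TZVPD. The nitrogen N8 has C1, C2 and C6 as its neighbours, and its geometry follows the fold. The angle sum at N8 goes from about 350° in the chair to 349° at the top and to about 360° in the boat-like form. The total pucker of the ring reads 0.59 Å at the top, against 0.56 Å in the chair and 0.71 Å in the boat-like form. At the top the twist about C6-N8 (zero when flat) comes to about 30°. Those are the shapes along the path, and the energies come next. Energies are gas-phase electronic energy, counted from the starting minimum, unless noted. The step costs a barrier of 8.0 kcal/mol in electronic energy and a barrier of 8.6 kcal/mol in free energy at 298 K, Grimme's treatment of low modes. One initial conformer stands behind the barrier. The boat-like form sits behind a return barrier of 6.5 kcal/mol in electronic energy. The end lies 1.5 kcal/mol above the start in electronic energy. In free energy at 298 K, the end minus the start is 1.6 kcal/mol. The inverted chair lies beyond this step and was left out.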